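`C(C#CC)Oc1ccc(cc1)S(=O)(=O)C[C@@]1(C(NO)=O)CC[CH2:3][N:7]([C:2](=[O:5])[O:4][CH3:1])[CH2:6]1`

Next to the moving part sit the ring methylenes on N7, C3 and C6, and across the bond the carbonyl carbon C2, which carries the oxygen O5 and a methoxy group, O4 bonded to C1. The ring methylenes differ in their neighbours: C6 leads straight to the quaternary ring carbon, which bears the hydroxamic acid and the methylene arm to the sulfone, while C3 leads on to a plain ring methylene. Here is the whole molecule: `C(C#CC)Oc1ccc(cc1)S(=O)(=O)C[C@@]1(C(NO)=O)CC[CH2:3][N:7]([C:2](=[O:5])[O:4][CH3:1])[CH2:6]1`. The sulfone carries an aryl ring with a butynyloxy tail, a long way from N7 along the chain. No bond forms or breaks: this is a turn about the bond from carbon to nitrogen in a carbamate. The carbamate group is the part that turns, and the piperidine ring is the frame it turns on. A neural network potential named OrbMol v2 supplied the energies and coordinates.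

The drawing leaves several things open. Which ring methylene lies on the side of O5, and does that change? How far round does the carbonyl go before the top? What happens to the C2-N7 bond and to the shape at N7 on the way up? Does the methoxy side take any part? And what does the turn cost?

Take the sides first. The side of O5 is held by C3 in the starting form and by C6 in the final form. In the starting form the torsion O5-C2-N7-C3 is about -10°, at the top of the barrier 62°, in the final form about 165°. The dihedral angle O5-C2-N7-C6 passes from about 180° through -60° at the top of the barrier to about 5°. At the top of the barrier both groups on N7 lean toward O5, one on each face of the carbonyl plane.

Now the bond itself and its nitrogen. C2-N7 reads 1.42 Å at the top of the barrier, against 1.36 Å in the starting form and 1.37 Å in the final form. In the starting form the total of the bond angles around N7 is 359°, at the top of the barrier about 330°, in the final form 357°.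

Next, the methoxy end of the carbamate. C2-O4 reads 1.33 Å at the top of the barrier, against 1.34 Å in the starting form and 1.35 Å in the final form. The twist about C2-O4 (zero when flat) moves from about 5° through about 0° at the top of the barrier to about 0°. The potential aims to copy ωB97M-V in def2-TZVPD.

That leaves the cost of the turn. The measure is gas-phase electronic energy, from the first minimum, except where stated. The carbonyl has to climb a barrier of 13.0 kcal/mol in electronic energy. A single starting conformer underlies the barrier. The same climb comes to a barrier of 13.3 kcal/mol in free energy at 298 K, low modes after Grimme. The step ends 1.6 kcal/mol above its start in electronic energy. In free energy at 298 K, end minus start is 1.3 kcal/mol. The return costs 11.4 kcal/mol in electronic energy for the reverse step. Just one of the two ways over the top was computed.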